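`N[CH2:7][C@H:8](N)[CH:1]=O`

Four atoms form the ring in which the bonds change at the saddle point: C1, H7, C7 and C8. In the reactant `N[CH2:7][C@H:8](N)[CH:1]=O` the aldehyde carbon C1 is bonded to C8, C8 is bonded to C7, and C7 carries H7.

What has to happen for the molecule to fall into two parts? C8-C1 breaks and C7-H7 breaks, while C1-H7 forms. C8-C7, drawn single in the reactant, rises to a double bond. The hydrogen thus passes from C7 to the departing aldehyde carbon. The products are the diamino alkene `N/C=C/N` and formaldehyde, `C=O`.

Where do the geometries come from? The saddle point and the minima on both sides of it were optimised at B3LYP-D3(BJ)/def2-SVP. The other two levels are single points on those structures. For what comes next, the level is B3LYP-D3(BJ)/def2-SVP in the gas phase and the energies are given in electronic energy, unless something else is named; a barrier is counted from the minimum at the reactant end of the path.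

How much does the barrier of this step move when the level changes, and which way does it go? The two other levels are taken in turn, each seen from the level of the geometries.

What does the same functional bring when the dispersion term is taken away and the basis set is kept? The calculation gives a plain reply: set against B3LYP-D3(BJ)/def2-SVP, B3LYP/def2-SVP//B3LYP-D3(BJ)/def2-SVP moves the barrier, counted from the minimum at the reactant end of the path, by 0.2 kcal/mol, which counts as about the same, both in electronic energy in the gas phase.

What does the change to the other functional with the other basis set bring? Here the calculation finds that, set against B3LYP-D3(BJ)/def2-SVP, ωB97M-V/def2-TZVP//B3LYP-D3(BJ)/def2-SVP raises the barrier, counted from the minimum at the reactant end of the path, by 4.9 kcal/mol, both in electronic energy in the gas phase.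

How high, then, is the barrier itself at each of the three levels? According to the calculation, the barrier in electronic energy above the minimum at the reactant end of the path in the gas phase, always with the saddle point and the minima on both sides as optimised at B3LYP-D3(BJ)/def2-SVP, comes to 55.2 kcal/mol at B3LYP-D3(BJ)/def2-SVP, 55.3 kcal/mol at B3LYP/def2-SVP and 60.1 kcal/mol at ωB97M-V/def2-TZVP.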